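`c1(CN2CCC(CC2)C(O)=O)c(cc(C)c2ccccc12)[O:1][C@@H:2]1[CH2:7][CH2:5][C@@H:4]([C:6](C)(CC)C)[CH2:3][CH2:8]1`

You asked what moves here, and the answer is the ring C4-C3-C8-C2-C7-C5, drawn here with everything it carries: `c1(CN2CCC(CC2)C(O)=O)c(cc(C)c2ccccc12)[O:1][C@@H:2]1[CH2:7][CH2:5][C@@H:4]([C:6](C)(CC)C)[CH2:3][CH2:8]1`

The step is a cyclohexane ring leaving its chair.

Look first at what sits on that ring. C4 holds C6, a carbon that also bears an ethyl group and a pair of methyl groups. Across the ring, C2 holds O1, an ether oxygen leading to a naphthalene unit; that unit carries a methyl group and a methylene link to a piperidine ring with a carboxylic acid. C3, C8, C7 and C5 hold hydrogens alone, and these four carbons are free to fold.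

Both geometries and energies were obtained with a neural network potential named OrbMol v2.

The drawing leaves several things open. Where do C6 and O1 stand at the start? Which form does the ring reach? How much does the pucker change along the way? What does the climb cost, and where does it end?

The potential was trained to match ωB97M-V with def2-TZVPD.

C6 on C4 is equatorial and O1 on C2 is equatorial in the starting chair. The ring sets out as a chair and finishes as a boat-like form. The total pucker of the ring goes from 0.58 Å in the chair to 0.59 Å in the transition state and to 0.76 Å in the boat-like form.

Gas-phase electronic energy is meant, measured from the starting minimum.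

The step takes a barrier of 9.2 kcal/mol.

The path was followed from one starting conformer.

Counted from the start, the final form is 4.0 kcal/mol higher. The boat-like form faces a return barrier of 5.2 kcal/mol.

This is the first leg of a ring inversion; the way on to the other chair was not computed.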